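`C[C:2](c1ccc2c(N)c(C(=O)Nc3ccccc3)sc2n1)=[O:4].[RuH2:5]<-1<-2(<-[NH:1](CC[P]1(C)C)CC[P]2(C)C)<-[C-]#[O+]`

The organic partner is a methyl ketone, and its carbonyl carbon C2 is bonded to a pyridine ring at the position beside the ring nitrogen. That ring is fused to a thiophene ring, which carries an amino group and a phenyl amide. The step reads: `C[C:2](c1ccc2c(N)c(C(=O)Nc3ccccc3)sc2n1)=[O:4].[RuH2:5]<-1<-2(<-[NH:1](CC[P]1(C)C)CC[P]2(C)C)<-[C-]#[O+]>>C[C@H:2](c1ccc2c(N)c(C(=O)Nc3ccccc3)sc2n1)[O-:4].[RuH+:5]<-1<-2(<-[C-]#[O+])<-[P](C)(C)CC[NH:1]1CC[P]2(C)C`. The step is the shift of a hydride from a pincer complex of ruthenium to a carbonyl group, as far as the ion pair. The two drawn molecules form one complex at the start. Coordinates and energies were taken from the neural network potential OrbMol v2. Arrows in the drawing mark ligands that give both electrons of the bond. The ligands of Ru5 at the start include carbon monoxide and an amine pincer with two dimethylphosphino arms. Ethylene bridges link N1 to each phosphorus atom, and N1 carries H1. Ru5 also holds H5 and a second hydride, and that second hydride stays in place across the drawing. As the drawing has it, C2-H5 forms while Ru5-H5 breaks. In the drawn end, C2 is a stereocentre carrying the methyl group, the pyridine ring, O4 and the former H5, while O4 bears a negative charge and Ru5 a positive one. This is a single step of the cycle, from a complex taken as already formed. The drawing leaves several matters open. How far has H5 travelled at the top of the barrier? Has O4 already met H1 there? Does H5 leave the metal once it sits on C2? What becomes of H1? What does the passage cost in energy? The geometry comes first. No bond lengths are given for the start and the end, as too few were checked. At the top of the barrier C2-H5 is 1.64 Å, and at the top of the barrier Ru5-H5 is 1.76 Å. At the top of the barrier O4-C2 measures 1.25 Å, and N1-H1 measures 1.03 Å at the top of the barrier. At the top of the barrier O4···H1 reads 1.75 Å, and the angle N1-H1-O4 is 165° at the top of the barrier. At the top of the barrier the angle Ru5-H5-C2 comes to 149°, and at the top of the barrier Ru5-N1 is 2.18 Å. At the end H5 still bridges to Ru5, though no bond is drawn. H1 stays on N1, and at the end it holds O4 in an ion pair, and its own move was not followed. The energies come last. OrbMol v2 aims to copy ωB97M-V/def2-TZVPD, and a small network trained at that level on like steps corrected its electronic energies. The electronic energies include no zero-point energy, while a hydrogen moves in this step. The measure is gas-phase electronic energy, from the starting minimum. The step has a barrier of 5.8 kcal/mol. Only one starting conformer and arrangement of the partners was followed. The end lies at -0.6 kcal/mol against the start, which counts as level.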